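The bonds to account for can be read off `C[C@@H:8]1[CH:9]=[C:7](OC(F)(F)F)[O:2]1>>C/[CH:8]=[CH:9]/[C:7](OC(F)(F)F)=[O:2]`. O2-C8 breaks. O2-C7 rises to a double bond, C9-C8 rises to a double bond, and C7-C9 drops to a single bond. No pair of atoms gains a new connection anywhere in the step. Those four are all the bonds of the ring in the starting material, so every ring bond has a part in this step and the ring is gone in the product.

The ring has four members: O2, C7, C9 and C8. C8 is the saturated ring carbon. It holds the methyl group, one hydrogen and O2, and it is the one stereocentre in the molecule. C9 bears one hydrogen and is doubly bonded to C7. C7 carries two oxygens, the ring oxygen O2 and the oxygen of the trifluoromethoxy group, and the ring double bond ends at this carbon.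

Across the arrow, the skeleton reads as an open chain: the methyl group, C8, C9, C7. C8 and C9 now share a double bond, drawn trans, with the methyl group at one end and the carbonyl carbon C7 at the other. O2 has become the carbonyl oxygen of an ester, and the trifluoromethoxy group is still on C7 as the other oxygen of that ester. The stereocentre at C8 is gone, and the trans double bond is the one stereo feature left. Reactant and product are isomers: no atom enters and none leaves.

How high is the barrier to opening this ring? Energies are electronic, at B3LYP-D3(BJ)/def2-SVP; the barrier is counted from the minimum at the reactant end of the path; each number in a solvent rests on single points at the gas-phase geometries and is set against the gas phase; 0.5 kcal/mol or less counts as about the same. For the opening at O2-C8, the calculation finds a barrier of 17.3 kcal/mol in the gas phase. In acetonitrile the conductor-like model lowers the barrier by 2.3 kcal/mol and SMD lowers it by 2.2 kcal/mol. In toluene the conductor-like model lowers the barrier by 1.2 kcal/mol and SMD lowers it by 1.0 kcal/mol. Acetonitrile leaves the barrier 1.1 kcal/mol below where toluene leaves it, both in the conductor-like model. By charge is meant the IAO charge. The labelled atoms are, as drawn, the ring atoms O2, C7, C9 and C8, and the bonds that change at them are O2-C8, which breaks, O2-C7 and C9-C8, which each rise to a double bond, and C7-C9, which drops to a single bond. At the transition state the labelled atoms bear 0.20 e more charge, signs aside, than at the reactant end of the path. Of every 100 steps computed alike whose labelled atoms bear over 0.10 e more charge, signs aside, at the transition state, acetonitrile in the conductor-like model lowers the barrier in 64, leaves it about the same in 21 and raises it in 15: this step is one of the 64 with the lower barrier; in SMD acetonitrile lowers this step's barrier.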